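`C[N:9]([CH:7]=[O:1])[SiH:6](C)C>>C/[N:9]=[CH:7]/[O:1][SiH:6](C)C`

`CCC[C:7](=[O:1])[N:9](C)[SiH:6](C)C>>CCC/[C:7]([O:1][SiH:6](C)C)=[N:9]\C`

Read from left to right, both reactions drawn here are of one class: each is a 1,3-shift of a silyl group from nitrogen to oxygen.

One group is swapped between the two structures: the hydrogen member has a hydrogen on C7, and the propyl member has a straight three-carbon propyl chain there. The rest of the drawing is the same. Each starting molecule is a tertiary amide, a formamide in the hydrogen member and a butanamide in the propyl member. C7 is the carbonyl carbon, double-bonded to O1 and single-bonded to N9. N9 carries a methyl group and a dimethylsilyl group, and the silicon of that group, Si6, bears two methyl groups and one hydrogen. In the reaction the Si6-O1 bond forms and the Si6-N9 bond breaks. N9-C7 rises to a double bond, and C7-O1 drops to a single bond. The swapped group sits on C7, which is bonded directly to both N9 and O1, the two atoms that exchange the silicon. C7 keeps both of those neighbours and has no bond to Si6 at either end. Each product is a silyl imidate: the dimethylsilyl group now sits on O1, and N9 keeps its methyl group.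

Either member's barrier starts from the reactant at its lowest located minimum; the geometries come from B3LYP-D3(BJ)/def2-SVP for both levels; no lower barrier is named where the two lie within 1.0 kcal/mol; the barriers are told in electronic energy, in the gas phase.

At B3LYP-D3(BJ)/def2-SVP the barrier is 20.0 kcal/mol for the hydrogen member and 17.3 kcal/mol for the propyl member; between the two lies a gap of 2.7 kcal/mol, the propyl member being the lower.

At ωB97M-V/def2-TZVP one finds a barrier of 17.6 kcal/mol for the hydrogen member and of 15.0 kcal/mol for the propyl member; the propyl member's is the lower by 2.6 kcal/mol.

Going from B3LYP-D3(BJ)/def2-SVP to ωB97M-V/def2-TZVP, the barrier of the hydrogen member moves by -2.4 kcal/mol, that of the propyl member by -2.3 kcal/mol; the propyl member's barrier less the hydrogen member's makes a gap of -2.7 kcal/mol before the change and of -2.6 kcal/mol after, a move of 0.1 kcal/mol.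

Over 244 counted pairs, made of 171 reactions of this class, a single barrier moves by a median of 2.1 kcal/mol, the gap of a pair by a median of 0.4 kcal/mol, signs left aside; eight of ten gaps keep within 0.8 kcal/mol; among the 162 pairs with a called gap at B3LYP-D3(BJ)/def2-SVP the order is the same at ωB97M-V/def2-TZVP for 134, the other way round for none and too close to call for 28; this pair is among those counted.

As for a further pair of this class, the gap at B3LYP-D3(BJ)/def2-SVP stands for the gap at ωB97M-V/def2-TZVP, give or take 0.8 kcal/mol in eight cases of ten; a barrier by itself moves by 2.1 kcal/mol in the median, at least twice as far as a gap (0.4 kcal/mol); the 0.8 kcal/mol comes from the spread of the gaps' moves and holds nothing of the error of either level.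

This pair's gap moves by 0.1 kcal/mol, within the 0.8 kcal/mol that eight of ten keep; the order of the two holds, with the propyl member the lower at B3LYP-D3(BJ)/def2-SVP as at ωB97M-V/def2-TZVP.

How often such an estimate holds was counted on some computed cases of the class; for further cases it may hold less often.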